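On the alkene side of `[N-:2]=[N+:9]=[O:3].COC(=O)[CH:8]=[C:1](C)C>>COC(=O)[C@H:8]1[O:3][N:9]=[N:2][C:1]1(C)C`, the ester group stands on C8 beside one hydrogen, and two methyl groups stand on C1. The other molecule is a chain of three atoms, with N2 at one end, O3 at the other and N9 in the middle. As drawn, from left to right, this step is a 1,3-dipolar cycloaddition of nitrous oxide to an alkene. The drawing pairs O3 with C8, the carbon that holds the ester group, and N2 with C1, the carbon that holds the methyl groups. So two bonds form, O3-C8 and N2-C1, and a ring of five atoms closes. In the product, C8-C1 drops to a single bond, and O3-N9 drops to a single bond as well.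

The saddle point and the minima on both sides were optimised at B3LYP-D3(BJ)/def2-SVP, and every other level here is a single point on those structures. At the saddle point the reacting atoms form a ring of five atoms, and the carbonyl group on C8 is s-cis, with its oxygen on the same side of its bond to C8 as the double bond C8-C1. A synthetic chemist asks two things of this step. How high is the barrier, and what energy lies between the two sides? And how far do those two numbers differ from level to level on the same structures?

The setting, unless another is named: electronic energy, B3LYP-D3(BJ)/def2-SVP, the gas phase, with a barrier measured from the separated molecules. The climb to the saddle point comes out as a 27.3 kcal/mol barrier in electronic energy above the separated molecules at B3LYP-D3(BJ)/def2-SVP in the gas phase. Between the two sides of the step lies a -2.4 kcal/mol reaction energy in electronic energy between the separate, relaxed molecules of the two sides at B3LYP-D3(BJ)/def2-SVP in the gas phase.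

The first single point is B3LYP/6-31G(d). Here the step shows a 31.2 kcal/mol barrier in electronic energy above the separated molecules at B3LYP/6-31G(d)//B3LYP-D3(BJ)/def2-SVP in the gas phase. With B3LYP-D3(BJ)/def2-SVP as the reference, B3LYP/6-31G(d)//B3LYP-D3(BJ)/def2-SVP gives a barrier, counted from the separated molecules, that is 3.9 kcal/mol higher, in electronic energy in the gas phase. The two sides are then separated by a -0.6 kcal/mol reaction energy in electronic energy between the separate, relaxed molecules of the two sides at B3LYP/6-31G(d)//B3LYP-D3(BJ)/def2-SVP in the gas phase.

The same basis set comes next, with B3LYP-D3(BJ)/6-31G(d). This level has the step at a 25.4 kcal/mol barrier in electronic energy above the separated molecules at B3LYP-D3(BJ)/6-31G(d)//B3LYP-D3(BJ)/def2-SVP in the gas phase. With B3LYP-D3(BJ)/def2-SVP as the reference, B3LYP-D3(BJ)/6-31G(d)//B3LYP-D3(BJ)/def2-SVP gives a barrier, counted from the separated molecules, that is 1.9 kcal/mol lower, in electronic energy in the gas phase. For the two sides the calculation has a -6.6 kcal/mol reaction energy in electronic energy between the separate, relaxed molecules of the two sides at B3LYP-D3(BJ)/6-31G(d)//B3LYP-D3(BJ)/def2-SVP in the gas phase.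

Another functional, with another basis set, is M06-2X/6-311+G(d,p). The saddle point now stands at a 31.2 kcal/mol barrier in electronic energy above the separated molecules at M06-2X/6-311+G(d,p)//B3LYP-D3(BJ)/def2-SVP in the gas phase. With B3LYP-D3(BJ)/def2-SVP as the reference, M06-2X/6-311+G(d,p)//B3LYP-D3(BJ)/def2-SVP gives a barrier, counted from the separated molecules, that is 3.9 kcal/mol higher, in electronic energy in the gas phase. The two sides now differ by a -10.5 kcal/mol reaction energy in electronic energy between the separate, relaxed molecules of the two sides at M06-2X/6-311+G(d,p)//B3LYP-D3(BJ)/def2-SVP in the gas phase.

A third functional comes with that same basis set in ωB97X-D/6-311+G(d,p). The step has a 32.0 kcal/mol barrier in electronic energy above the separated molecules at ωB97X-D/6-311+G(d,p)//B3LYP-D3(BJ)/def2-SVP in the gas phase. With B3LYP-D3(BJ)/def2-SVP as the reference, ωB97X-D/6-311+G(d,p)//B3LYP-D3(BJ)/def2-SVP gives a barrier, counted from the separated molecules, that is 4.7 kcal/mol higher, in electronic energy in the gas phase. Its two sides stand apart by a -6.8 kcal/mol reaction energy in electronic energy between the separate, relaxed molecules of the two sides at ωB97X-D/6-311+G(d,p)//B3LYP-D3(BJ)/def2-SVP in the gas phase.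

The last level keeps that functional and has the basis set of the optimisation. Its result for the two sides is a -7.0 kcal/mol reaction energy in electronic energy between the separate, relaxed molecules of the two sides at ωB97X-D/def2-SVP//B3LYP-D3(BJ)/def2-SVP in the gas phase. For the saddle point it has a 31.5 kcal/mol barrier in electronic energy above the separated molecules at ωB97X-D/def2-SVP//B3LYP-D3(BJ)/def2-SVP in the gas phase. With B3LYP-D3(BJ)/def2-SVP as the reference, ωB97X-D/def2-SVP//B3LYP-D3(BJ)/def2-SVP gives a barrier, counted from the separated molecules, that is 4.2 kcal/mol higher, in electronic energy in the gas phase.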